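In `C1CC([C:6]#[N+:4][S-:5])C1.CC(C)(C)[C:2]#[CH:7]>>CC(C)(C)[c:2]1[s:5][n:4][c:6](C2CCC2)[cH:7]1`, a cyclobutyl group sits on C6 and a tert-butyl group on C2, and C7 carries a hydrogen. S5 bears a negative formal charge and N4 a positive one.

The step drawn here, read from left to right, is a 1,3-dipolar cycloaddition of a nitrile sulfide to an alkyne.

What is each molecule? The left side has two. One is `[S-][N+]#CC1CCC1`, an open chain of carbon, nitrogen and sulfur attached to the four-membered carbon ring, with the sulfur at its free end. The other is `C#CC(C)(C)C`, an alkyne with a hydrogen at one end of its triple bond. The right side has one molecule, `CC(C)(C)c1cc(C2CCC2)ns1`, with a five-membered ring of three carbons, one nitrogen and one sulfur.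

Which end of the alkyne meets which end of the nitrile sulfide? Two bonds form. C6-C7 is the new bond from the chain's carbon to the alkyne carbon with the hydrogen. S5-C2 is the new bond from the sulfur to the alkyne carbon with the tert-butyl group.

What is gone on the product side? The drawing shows no bond that breaks. C6-N4 and C7-C2 are triple bonds on the left, and on the right each is a bond of the new ring, drawn with no triple bond. The formal charges on N4 and S5 are gone too, as the product is drawn with none.

Throughout this class two molecules become one; energies, geometries and harmonic frequencies alike come from B3LYP-D3(BJ)/def2-SVP, gas phase; the two reaction energies told here are taken between the separate, relaxed molecules of the two sides, as the product side's energy less the reactant side's.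

In electronic energy the reaction energy is -80.7 kcal/mol, with zero-point energy -76.5 kcal/mol: this step's correction comes to +4.2 kcal/mol.

The correction is a change in zero-point energy, the energy that every vibration keeps even at absolute zero: two molecules end as one, so free motion has turned into further vibrations, and the product side holds more zero-point energy.

For the 22,029 computed steps of whatever class in which two molecules become one, the largest with 28 non-hydrogen atoms, the corrections centre on a median of +4.5 kcal/mol, with four in five between +3.4 kcal/mol and +5.6 kcal/mol; for a similar step of a class not counted here: add 4.5 kcal/mol to its electronic reaction energy; margin 1.1 kcal/mol. That margin comes from the classes counted, most of them cycloadditions, and holds less often outside them.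

+4.1 kcal/mol is the median correction of 396 counted steps of this one class; four in five of them lie from +3.6 kcal/mol to +4.8 kcal/mol; the step told here stands inside that range.

The finer rule puts the reaction energy with zero-point energy of a further step of the class at its electronic reaction energy plus 4.1 kcal/mol, margin 0.7 kcal/mol, as far as that range reaches from the median; neither margin says how accurate a reaction energy is at this level: each measures the spread of the correction.

For this step the coarser estimate is -76.2 kcal/mol, the computed value -76.5 kcal/mol: 0.3 kcal/mol away, inside the coarser rule's margin of 1.1 kcal/mol.

Worked with the class's median, -80.7 kcal/mol plus 4.1 kcal/mol comes to -76.6 kcal/mol, 0.1 kcal/mol from the computed -76.5 kcal/mol, inside the class's margin of 0.7 kcal/mol; on this step the class's rule is the closer of the two.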